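Seeing the two structures, the forecaster thought of a ring closure in which both new bonds are made at one saddle point. The species first, so that the names are fixed: partner A is `N#C[C:2]#[N+:7][O-:1]`, which bears O1, C2 and N7, and partner B is `[CH2:6]=[C:4](COC)C(=O)OC`, which bears C4 and C6. The whole step is `N#C[C:2]#[N+:7][O-:1].COC[C:4](C(=O)OC)=[CH2:6]>>COC[C@:4]1(C(=O)OC)[C:2](C#N)=[N:7][O:1][CH2:6]1`. Reading the drawing: C2 carries the cyano group, and O1 is the formally negative end of the same three-atom unit, with N7 between them. C4 carries the ester group and the methoxymethyl arm, while C6 is a bare methylene end. C2-C4 forms and O1-C6 forms, and the product has a five-membered ring with a quaternary carbon at C4.

Now the forecast, kept short. The forecaster reasoned that the cyano group pulls electron density out of one molecule and that the ester group does the same to the other. It reasoned that neither molecule would therefore act as a good donor, so that orbital overlap should carry the step and not charge transfer. The forecaster argued that attachment at the fully substituted carbon should cost something extra compared with the other orientation. On the other side, it thought that the small three-atom unit would be reactive by itself, and that the s-cis arrangement of the ester should help. From these two pulls the forecaster concluded that the barrier from the complex should be somewhat above that of the other orientation. For the geometry, the forecaster pictured a central transition state. It expected the carbon-carbon contact to be the longer of the two, and it expected the oxygen end to come closer at the open methylene carbon.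

On to the calculation, geometry before energy. The reacting atoms form a ring of five at the saddle point, with the ester carbonyl group s-cis to the C4-C6 double bond, and the path has a single stage. For the carbon-carbon contact the optimised structure has C2-C4 at 2.28 Å at the transition state, against C2-C4 at 1.53 Å at the product end of the path. The blind forecast of 2.30 Å for C2-C4 at the transition state came out 0.02 Å too long, which counts as a hit. The oxygen end comes next: the same structure shows O1-C6 at 2.25 Å, and the path ends with O1-C6 at 1.46 Å at the product end of the path. About this second distance, the blind forecast of 2.25 Å for O1-C6 at the transition state came out exactly right, which counts as a hit.

How far have the bonds come at that point? A note on definitions for later: charges are IAO charges and bond orders are Wiberg bond orders in the IAO basis, at B3LYP-D3(BJ)/def2-SVP. By that count, the bond order of C2-C4 at the transition state, 0.25, and that of O1-C6, 0.25, are about the same. Within the two molecules, the saddle point keeps a C4-C6 bond order of 1.58 at the transition state and a C2-N7 bond order of 1.99. As a share of the full change, the two forming bonds have made 27% of their change in bond order on average. On where the saddle point lies along the path: the blind forecast that the transition state would be central does not hold: the transition state is early.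

What about charge flow between the molecules? In the calculation, partner A has taken up 0.06 e of charge at the transition state. The orbital gaps go with that direction of flow, because the gap from the HOMO of partner A to the LUMO of partner B at B3LYP-D3(BJ)/def2-SVP, 6.9 eV, is larger than the gap from the HOMO of partner B to the LUMO of partner A at B3LYP-D3(BJ)/def2-SVP, 4.7 eV.

Energies now, with the convention noted once: what follows is electronic energy at ωB97M-V/def2-TZVP on geometries from B3LYP-D3(BJ)/def2-SVP in the gas phase wherever nothing else is named, with each barrier counted from the complex of the two partners. A side look at the split of the climb, which is counted from the separated molecules: the 19.6 kcal/mol of electronic energy to distort partner A, the 6.5 kcal/mol of electronic energy to distort partner B and the electronic interaction energy of -16.1 kcal/mol between them add up to the barrier of 10.0 kcal/mol in electronic energy above the separated molecules at B3LYP-D3(BJ)/def2-SVP in the gas phase. The two ends of the path are joined by a -46.4 kcal/mol reaction energy in electronic energy between the minima at the two ends of the path at ωB97M-V/def2-TZVP//B3LYP-D3(BJ)/def2-SVP in the gas phase. Starting from the complex, the calculation finds a barrier in electronic energy above the complex of the two partners at ωB97M-V/def2-TZVP//B3LYP-D3(BJ)/def2-SVP in the gas phase that comes to 15.3 kcal/mol. Set against that value, the blind forecast of 14.0 kcal/mol for the barrier in electronic energy above the complex of the two partners at ωB97M-V/def2-TZVP//B3LYP-D3(BJ)/def2-SVP in the gas phase came out 1.3 kcal/mol too low, which counts as a hit.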